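The ring of atoms in which the bonds change can be read from the reaction as drawn: `Br[C:3]#[N+:6][O-:5].C/[CH:9]=[CH:1]/CO>>C[C@H:9]1[O:5][N:6]=[C:3](Br)[C@@H:1]1CO`. At the saddle point the reacting atoms C3, N6, O5, C9 and C1 form a ring of five atoms.

As drawn, from left to right, this step is a 1,3-dipolar cycloaddition of a nitrile oxide to an alkene.

On the left, C3 carries the bromine and is joined to N6, which is joined to O5. In the alkene, C9 carries the methyl group and C1 the hydroxymethyl group. Two bonds form, C3-C1 and O5-C9, while C1-C9 drops to a single bond and C3-N6 drops to a double bond.

The saddle point and the minima on both sides were optimised at B3LYP-D3(BJ)/def2-SVP, and every other level here is a single point on those geometries. How high is the barrier at the level of the geometries, and how much does the number differ from level to level?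

The setting, unless another is named: electronic energy, B3LYP-D3(BJ)/def2-SVP, the gas phase, with a barrier measured from the separated molecules. The climb to the saddle point comes to a barrier of 4.5 kcal/mol at B3LYP-D3(BJ)/def2-SVP in the gas phase, in electronic energy, above the separated molecules.

What does a change of basis set give, with the functional kept? That single point comes to a barrier of 6.7 kcal/mol at B3LYP-D3(BJ)/def2-TZVP//B3LYP-D3(BJ)/def2-SVP in the gas phase, in electronic energy, above the separated molecules.

What do two other functionals give on that basis set? The first of them brings a barrier of 12.9 kcal/mol at M06-2X/def2-TZVP//B3LYP-D3(BJ)/def2-SVP in the gas phase, in electronic energy, above the separated molecules. The second brings a barrier of 10.0 kcal/mol at ωB97M-V/def2-TZVP//B3LYP-D3(BJ)/def2-SVP in the gas phase, in electronic energy, above the separated molecules.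

And the energy between the two sides of the reaction? Starting again from the optimised geometries, the calculation finds a reaction energy of -53.9 kcal/mol at B3LYP-D3(BJ)/def2-SVP in the gas phase, in electronic energy, between the separate, relaxed molecules of the two sides. With the basis set changed, the figure is a reaction energy of -50.4 kcal/mol at B3LYP-D3(BJ)/def2-TZVP//B3LYP-D3(BJ)/def2-SVP in the gas phase, in electronic energy, between the separate, relaxed molecules of the two sides. The next single point gives a reaction energy of -56.9 kcal/mol at M06-2X/def2-TZVP//B3LYP-D3(BJ)/def2-SVP in the gas phase, in electronic energy, between the separate, relaxed molecules of the two sides. The remaining one gives a reaction energy of -60.8 kcal/mol at ωB97M-V/def2-TZVP//B3LYP-D3(BJ)/def2-SVP in the gas phase, in electronic energy, between the separate, relaxed molecules of the two sides.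

How large is each shift of the barrier against the level of the geometries? Basis set first: in electronic energy in the gas phase, the change from B3LYP-D3(BJ)/def2-SVP to B3LYP-D3(BJ)/def2-TZVP//B3LYP-D3(BJ)/def2-SVP raises the barrier, counted from the separated molecules, by 2.2 kcal/mol. Next, in electronic energy in the gas phase, the change from B3LYP-D3(BJ)/def2-SVP to M06-2X/def2-TZVP//B3LYP-D3(BJ)/def2-SVP raises the barrier, counted from the separated molecules, by 8.4 kcal/mol. Finally, in electronic energy in the gas phase, the change from B3LYP-D3(BJ)/def2-SVP to ωB97M-V/def2-TZVP//B3LYP-D3(BJ)/def2-SVP raises the barrier, counted from the separated molecules, by 5.5 kcal/mol.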